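What can be read off the drawing before any energy is named? The step for the 4-cyanophenyl member is drawn as `C/[C:7]([CH3:4])=[CH:5]/[CH:3]=[N:1]/c1ccc(C#N)cc1>>C[C:7](=[CH2:4])/[CH:5]=[CH:3]\[NH:1]c1ccc(C#N)cc1`. H4 sits on the methyl carbon C4 in the reactant and on N1 in the product: H4-N1 forms and H4-C4 breaks. The cyclopropyl member, `CC(C)=C/C=N/C1CC1`, has the same chain with one group exchanged. That group stands directly on N1, the atom that receives H4. What has to be known, then, is what this exchange does to the barrier.

The forecaster reasoned that the barrier would respond to how electron-rich N1 would be at the transition state. It reasoned that the cyclopropyl group would leave the lone pair on N1 available. It expected the cyano group to drain density out of the ring and away from that lone pair. The forecaster thought that aryl conjugation would offset only part of this loss. The forecaster concluded that the cyclopropyl member would have the lower barrier and that the offset would limit the gap.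

What follows is electronic energy at ωB97M-V/def2-TZVP on geometries from B3LYP-D3(BJ)/def2-SVP in the gas phase wherever nothing else is named, with each barrier counted from the reactant at its lowest located minimum. The blind forecast that the cyclopropyl member would have the lower barrier does not hold: the barrier in electronic energy above the reactant at its lowest located minimum at ωB97M-V/def2-TZVP//B3LYP-D3(BJ)/def2-SVP in the gas phase for the cyclopropyl member, 32.4 kcal/mol, is higher than that for the 4-cyanophenyl member, 28.9 kcal/mol. For the size of the gap, the blind forecast of 2.0 kcal/mol for the gap by which the cyclopropyl member would lie below the other, both barriers taken in electronic energy above the reactant at its lowest located minimum at ωB97M-V/def2-TZVP//B3LYP-D3(BJ)/def2-SVP in the gas phase, came out 5.5 kcal/mol too large. Taken from one member to the other, the barrier in electronic energy above the reactant at its lowest located minimum at ωB97M-V/def2-TZVP//B3LYP-D3(BJ)/def2-SVP in the gas phase of the 4-cyanophenyl member lies 3.5 kcal/mol below that of the cyclopropyl member.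

What stands at the top of each path? The charges are IAO charges and the bond orders are of Wiberg's kind, in the IAO basis, at B3LYP-D3(BJ)/def2-SVP. And where on the path does each transition state stand? The transition state is central in both members.

The varied group stands on N1. What have H4-N1 and H4-C4 done at that point? The two members are about the same in the share of its change in bond order that H4-N1 has made, the share of its change in bond order that H4-C4 has made, the charge on H4 and the charge on C4, all at the transition state. For the 4-cyanophenyl member on its own, at the transition state of the 4-cyanophenyl member, H4-C4 and H4-N1 are about equally far along.

What charge does N1 itself carry in each? The calculation has -0.25 e on N1 at the transition state of the 4-cyanophenyl member and -0.27 e on N1 at the transition state of the cyclopropyl member.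

Where does each step end? The reaction energy in electronic energy between the reactant and the product, each at its lowest located minimum at ωB97M-V/def2-TZVP//B3LYP-D3(BJ)/def2-SVP in the gas phase for the cyclopropyl member, 5.8 kcal/mol, is higher than that for the 4-cyanophenyl member, 1.9 kcal/mol.

One question remains: how does the pair compare in the energies of the geometry's own level? The barrier in electronic energy above the reactant at its lowest located minimum at B3LYP-D3(BJ)/def2-SVP in the gas phase for the 4-cyanophenyl member, 24.9 kcal/mol, is lower than that for the cyclopropyl member, 28.6 kcal/mol.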